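Begin with me at the reactant end of the path, where every bond still stands as drawn: `CC(C)(C)[C@H]1[C@H]([N+](=O)[O-])[C@@H:5]2[CH:9]=[CH:3][C@H:6]1[N:7]=[N:1]2>>CC(C)(C)[C@H]1[C@H]([N+](=O)[O-])[CH:5]=[CH:9][CH:3]=[CH:6]1.[N:7]#[N:1]`.

As drawn, from left to right, this step is a retro-Diels-Alder loss of dinitrogen from the bicyclic adduct of an azine and an alkene.

What are you looking at on the left? It is a bicyclic molecule, `CC(C)(C)[C@H]1[C@H]([N+](=O)[O-])[C@@H:5]2[CH:9]=[CH:3][C@H:6]1[N:7]=[N:1]2`, with two bridgehead carbons, C5 and C6. Three bridges of two atoms each join them. One bridge is the nitrogen pair, N1 and N7, joined by a double bond, with N1 on C5 and N7 on C6. The second is the carbon pair C9 and C3, also joined by a double bond, with C9 on C5 and C3 on C6. The third is a saturated pair of ring carbons, and that is where the substituents sit.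

Which groups stand near the reacting atoms? The ring carbon bonded to C5 carries a nitro group. The ring carbon bonded to C6 carries a tert-butyl group. Each bridgehead therefore has one substituted neighbour, while C5 and C6 themselves carry just a hydrogen each. Count the bonds at C5 and you find N1, C9, the nitro-bearing carbon and that hydrogen. Count them at C6 and you find N7, C3, the carbon bearing the tert-butyl group and its hydrogen.

Now, what has to change? Two bonds break: C6-N7 and N1-C5. Both tie the nitrogen bridge to the bridgeheads, and no bond forms between atoms that were unbonded. With both broken, N7 and N1 leave as dinitrogen, `N#N`, and the double bond between them in the reactant has become a triple bond.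

And what stays behind? The two bridgeheads and the two remaining bridges make up one six-membered ring of carbons, the cyclohexadiene `CC(C)(C)[C@@H]1[CH:6]=[CH:3][CH:9]=[CH:5][C@H]1[N+](=O)[O-]`. Within that ring the double bonds have moved. C5-C9 rises to a double bond, C6-C3 rises to a double bond, and C9-C3 drops to a single bond. The nitro group and the tert-butyl group stay on their carbons, which now stand next to C5 and C6, the two ends of the diene.

A bond's progress is the share made of its change in Wiberg bond order from end to end of the path; the energies, electronic, in the gas phase, at B3LYP-D3(BJ)/def2-SVP, count from the minimum at the reactant end of the path. This step's barrier is 6.7 kcal/mol and its reaction energy -37.7 kcal/mol. At the saddle point C6-N7 measures 1.79 Å (bond order 0.61) and N1-C5 measures 1.86 Å (bond order 0.57). There the two breaking bonds have come 36% of their way on the mean; in its class, 376 steps computed alike, the median is 39% and eight of ten lie between 36% and 42%: this step lies at the lower edge of that span, within a point of its end. Up to a reaction energy of -35.3 kcal/mol, their median, these steps make up the more downhill half, with saddle points at a median of 38%; the other half at 39%: within a point of each other: in this class the two halves do not part; this step is of the more downhill half. Three classes, computed alike and ordered by their median reaction energies, each with that median and, behind it, the median of how far the bonds have come at its saddle points: this step's class, 376 steps: -35.3 kcal/mol, 39%; a cycloreversion of a primary ozonide to a carbonyl oxide and a carbonyl compound, 32 steps: -10.1 kcal/mol, 54%; a loss of carbon dioxide from a 1,3,4-oxadiazol-2(3H)-one to a nitrile imine, 98 steps: +38.4 kcal/mol, 69%. Eight of ten or more of the steps of this step's class keep within 3 points of its median; allow for as much on a next step of the class.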